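Begin with what the forecaster could see: the structures, the bonds that change, the level, the medium and the question asked. What could it not see? Any number from the calculation. Here is the step as drawn: `[CH2:7]=[NH+:8][CH2-:4].CO[C:9]#[C:3]C>>CO[C:9]1=[C:3](C)[CH2:7][NH:8][CH2:4]1`. The step drawn here, read from left to right, is a 1,3-dipolar cycloaddition of an azomethine ylide to an alkyne. Partner A is `[CH2:7]=[NH+:8][CH2-:4]`, which bears C4, C7 and N8, and partner B is `C[C:3]#[C:9]OC`, which bears C3 and C9.

You can read a good deal straight off the drawing. C7 joins C3, C4 joins C9, and a ring of five atoms closes with N8 in it. C7-N8 drops to a single bond, and C3-C9 drops to a double bond. The methoxy group stands on C9 and the methyl group on C3.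

So what can be reasoned from that alone? The forecaster mistakenly reasoned that the formally anionic C4 would be the more nucleophilic end of partner A and C7 the less nucleophilic end, when in fact the two ends of this symmetric ylide are equivalent by resonance. It reasoned that the methoxy group on C9 would raise the electron density at C3 and leave C9 comparatively electron-poor. The forecaster concluded that C4-C9 should be the shorter of the two forming bonds at the transition state and that C7-C3 should be the longer. The forecaster judged the step strongly exergonic and expected an early transition state, with both forming bonds still long. The forecaster thought that partner A should be highly reactive and that the methoxy group would worsen the orbital match with partner B. It concluded that the barrier should come from the balance of those two effects.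

Now open the calculation. How high is the climb? The level is ωB97M-V/def2-TZVP//B3LYP-D3(BJ)/def2-SVP in the gas phase, the energies are given in free energy (low modes after Grimme, 1 atm) and a barrier is counted from the separated molecules, unless something else is named. With the saddle point and the minima on both sides kept as optimised at B3LYP-D3(BJ)/def2-SVP, the barrier in free energy (low modes after Grimme, 1 atm) above the separated molecules in the gas phase comes to 14.9 kcal/mol at B3LYP-D3(BJ)/def2-SVP, 15.5 kcal/mol at M06-2X/6-311+G(d,p), 15.5 kcal/mol at PBE0-D3(BJ)/def2-TZVP, 18.2 kcal/mol at ωB97X-D/def2-TZVP and 16.3 kcal/mol at ωB97M-V/def2-TZVP. The blind forecast of 14.0 kcal/mol for the barrier in free energy (low modes after Grimme, 1 atm) above the separated molecules at ωB97M-V/def2-TZVP//B3LYP-D3(BJ)/def2-SVP in the gas phase lies 2.3 kcal/mol under the calculated value.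

And the two sides of the reaction? The step carries a reaction energy that comes to -75.4 kcal/mol in free energy (low modes after Grimme, 1 atm) between the separate, relaxed molecules of the two sides at ωB97M-V/def2-TZVP//B3LYP-D3(BJ)/def2-SVP in the gas phase.

Turn to the saddle point itself, which has a single imaginary frequency of 257i cm-1. Along the path the bonds change in one stage.

You have two lengths to check here. Take C4-C9 to begin with. The optimised structure has C4-C9 measuring 2.42 Å at the transition state. The forecast of 2.25 Å for C4-C9 is 0.17 Å shorter than the calculated value.

Now the other forming bond. In the same structure you find C7-C3 measuring 2.69 Å. The forecast of 2.45 Å for C7-C3 is 0.24 Å shorter than the calculated value. C4-C9 at the transition state, 2.42 Å, is shorter than C7-C3, 2.69 Å. For comparison, the finished ring carries C4-C9 measuring 1.51 Å at the product end of the path and C7-C3 measuring 1.52 Å.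

How much charge has moved by the saddle point, and how far have the bonds come? By bond order is meant the Wiberg bond order in the IAO basis, by charge the IAO charge, at B3LYP-D3(BJ)/def2-SVP. Partner A has given up 0.13 e of charge at the transition state, and partner B has taken up 0.13 e of charge at the transition state. The forming bonds stand at a bond order of 0.15 for C7-C3 at the transition state and a bond order of 0.19 for C4-C9. Among the bonds already present you read a bond order of 1.38 for C7-N8, a bond order of 2.52 for C3-C9 and a bond order of 1.36 for N8-C4. On average the two forming bonds stand at 17% of their change in bond order, and the structure has a synchronicity of 0.89 at the transition state. The blind forecast that the transition state would be early holds: the saddle point is early.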